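What stands on the reacting atoms? In `Cl[c:1]1o[cH:5][cH:4][cH:2]1`, a five-membered ring with one oxygen, C1 carries a chlorine and is joined to the ring oxygen, and C5 on the other side of that oxygen carries only hydrogen. In `N#C/[CH:7]=[CH:6]/Cl`, C7 bears the cyano group and C6 a chlorine. To reach `N#C[C@@H:7]1[C@:1]2(Cl)O[C@@H:5]([CH:4]=[CH:2]2)[C@H:6]1Cl`, C1-C7 forms and C5-C6 forms. C2-C4 rises to a double bond, while C1-C2, C4-C5 and C7-C6 each drop to a single bond. The reacting atoms make a ring of six at the transition state, and the approach is exo.

How high would one place the climb from the drawings alone? The forecaster reasoned that the ring gives up a special stabilisation on adding, so the barrier should lie above that of an open-chain diene. It reasoned that the same cost should leave the adduct only moderately below the starting molecules. The forecaster thought that the lone pairs of the chlorine on C1 would help, but that its inductive pull would work against them. The cyano group was expected to ease the addition, and the chlorine on C6 was expected to add hardly any help.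

Before any figure, what does it refer to? Throughout, energies are given in electronic energy at ωB97M-V/def2-TZVP//B3LYP-D3(BJ)/def2-SVP in the gas phase, unless something else is named, and a barrier is counted from the separated molecules. The saddle point then stands at a barrier in electronic energy above the separated molecules at ωB97M-V/def2-TZVP//B3LYP-D3(BJ)/def2-SVP in the gas phase that comes to 21.0 kcal/mol. The blind forecast of 21.0 kcal/mol for the barrier in electronic energy above the separated molecules at ωB97M-V/def2-TZVP//B3LYP-D3(BJ)/def2-SVP in the gas phase was exactly right, which counts as a hit. The other end of the step is a -15.4 kcal/mol reaction energy in electronic energy between the separate, relaxed molecules of the two sides at ωB97M-V/def2-TZVP//B3LYP-D3(BJ)/def2-SVP in the gas phase. On that side, the blind forecast of -13.0 kcal/mol for the reaction energy in electronic energy between the separate, relaxed molecules of the two sides at ωB97M-V/def2-TZVP//B3LYP-D3(BJ)/def2-SVP in the gas phase was 2.4 kcal/mol too high.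

Which kind of energy is meant? Step by step, going from electronic energy to electronic energy with zero-point energy at B3LYP-D3(BJ)/def2-SVP in the gas phase raises the barrier, counted from the separated molecules, by 1.1 kcal/mol. Next, going from electronic energy to enthalpy at B3LYP-D3(BJ)/def2-SVP in the gas phase moves the barrier, counted from the separated molecules, by 0.4 kcal/mol, which counts as about the same. The free energy is another matter: going from electronic energy to free energy (harmonic, 1 atm) at B3LYP-D3(BJ)/def2-SVP in the gas phase raises the barrier, counted from the separated molecules, by 14.3 kcal/mol. With the low modes treated differently, going from electronic energy to free energy (low modes after Grimme, 1 atm) at B3LYP-D3(BJ)/def2-SVP in the gas phase raises the barrier, counted from the separated molecules, by 14.7 kcal/mol.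

And at which concentration? The standard state of a free energy for dissolved species is a fixed concentration of one mole per litre for each of them, in place of a fixed gas pressure. With that standard state, going from electronic energy to free energy (low modes after Grimme, 1 M) at B3LYP-D3(BJ)/def2-SVP in the gas phase raises the barrier, counted from the separated molecules, by 12.8 kcal/mol.

Does the functional matter on unchanged geometries? Side by side, the barrier in electronic energy above the separated molecules in the gas phase, always with the saddle point and the minima on both sides as optimised at B3LYP-D3(BJ)/def2-SVP, comes to 16.6 kcal/mol at B3LYP-D3(BJ)/def2-SVP, 18.0 kcal/mol at M06-2X/6-31G(d), 13.5 kcal/mol at PBE0-D3(BJ)/def2-SVP, 20.8 kcal/mol at ωB97X-D/6-311+G(d,p) and 21.0 kcal/mol at ωB97M-V/def2-TZVP. Against the level of the geometry, in electronic energy in the gas phase, the change from B3LYP-D3(BJ)/def2-SVP to PBE0-D3(BJ)/def2-SVP//B3LYP-D3(BJ)/def2-SVP lowers the barrier, counted from the separated molecules, by 3.1 kcal/mol. In the other direction, in electronic energy in the gas phase, the change from B3LYP-D3(BJ)/def2-SVP to ωB97X-D/6-311+G(d,p)//B3LYP-D3(BJ)/def2-SVP raises the barrier, counted from the separated molecules, by 4.2 kcal/mol.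

What, finally, comes of all corrections at once? The calculation arrives at a barrier in free energy (low modes after Grimme, 1 M) above the separated molecules at ωB97M-V/def2-TZVP//B3LYP-D3(BJ)/def2-SVP in the gas phase that comes to 33.8 kcal/mol.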